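Start by looking at the two molecules as drawn, `C=C[N:9]=[N+:3]=[N-:2]` and `CC(=O)OC[C:6]1=[CH:5]CCC1`. In the azide, N9 carries the vinyl group, N3 stands in the middle, and N2 is the terminal nitrogen with no substituent on it. In the partner, a double bond joins C6 and C5, and both carbons belong to a ring of five carbons. What sits on them? C6 bears the acetoxymethyl group, and C5 bears a single hydrogen. The two ends of the double bond are therefore different, and the azide can meet them in two ways.

Which bonds form? On one path N9-C6 forms and N2-C5 forms, and you arrive at `C=C[N:9]1[N:3]=[N:2][C@@H:5]2CCC[C@@:6]21COC(C)=O`, with the acetoxymethyl-bearing carbon at the substituted nitrogen. On the other path N9-C5 forms and N2-C6 forms, and you arrive at `C=C[N:9]1[N:3]=[N:2][C@@:6]2(COC(C)=O)CCC[C@@H:5]12`, with the acetoxymethyl-bearing carbon at the terminal nitrogen. On both paths C5-C6 drops to a single bond, and N9-N3 drops to a single bond. In each transition state the reacting atoms form a ring of five atoms.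

What would you forecast from these drawings alone? The forecaster reasoned that the filled orbital of the alkene would meet the empty orbital of the azide. It expected the largest lobe of that empty orbital on N2. It thought that the filled orbital would lean toward C5, and that the groups at C6 would push it there. The forecaster reasoned that the best match would join N2 to C5 and N9 to C6. It argued that the vinyl group on N9 and the quaternary centre forming at C6 would make that contact cost something, but it judged that the cost would only trim the preference. The forecaster expected that the path with the acetoxymethyl-bearing carbon at substituted nitrogen would have the lower barrier.

Unless something else is named, barriers are counted from the separated molecules and given in electronic energy, in the gas phase, at ωB97M-V/def2-TZVP//B3LYP-D3(BJ)/def2-SVP. Now the two barriers. The blind forecast that the acetoxymethyl-bearing carbon at substituted nitrogen path would have the lower barrier does not hold: the barrier in electronic energy above the separated molecules at ωB97M-V/def2-TZVP//B3LYP-D3(BJ)/def2-SVP in the gas phase on the acetoxymethyl-bearing carbon at substituted nitrogen path, 17.2 kcal/mol, and that on the acetoxymethyl-bearing carbon at terminal nitrogen path, 17.0 kcal/mol, are about the same.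

How wide is the gap? The barrier in electronic energy above the separated molecules at ωB97M-V/def2-TZVP//B3LYP-D3(BJ)/def2-SVP in the gas phase of the acetoxymethyl-bearing carbon at terminal nitrogen path and that of the acetoxymethyl-bearing carbon at substituted nitrogen path lie 0.2 kcal/mol apart, which counts as about the same. The acetoxymethyl-bearing carbon at terminal nitrogen path and the acetoxymethyl-bearing carbon at substituted nitrogen path lie too close to name a winner.

Now step inside the transition states. Bond orders are Wiberg bond orders in the IAO basis and charges are IAO charges, at B3LYP-D3(BJ)/def2-SVP. The transition state is early in both paths. How far have the new bonds come? N9-C6 has made 28% of its change in bond order at the transition state of the acetoxymethyl-bearing carbon at substituted nitrogen path, and N2-C5 has made 37% of its change in bond order. Put the same question to the rival path. N9-C5 has made 29% of its change in bond order at the transition state of the acetoxymethyl-bearing carbon at terminal nitrogen path, and N2-C6 has made 32% of its change in bond order.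

What about the charges? Begin at the azide ends. The two paths are about the same in the charge on N9 and the charge on N2, all at the transition state. Next, turn to the two carbons of the former double bond. One structure carries 0.04 e on C6 at the transition state of the acetoxymethyl-bearing carbon at substituted nitrogen path beside -0.13 e on C5. Its rival carries -0.02 e on C6 at the transition state of the acetoxymethyl-bearing carbon at terminal nitrogen path beside -0.09 e on C5.

And the two products? The reaction energy in electronic energy between the separate, relaxed molecules of the two sides at ωB97M-V/def2-TZVP//B3LYP-D3(BJ)/def2-SVP in the gas phase on the acetoxymethyl-bearing carbon at substituted nitrogen path, -36.3 kcal/mol, is higher than that on the acetoxymethyl-bearing carbon at terminal nitrogen path, -39.0 kcal/mol.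

How far does the comparison of barriers hang on the method? The barrier in electronic energy above the separated molecules at B3LYP-D3(BJ)/def2-SVP in the gas phase on the acetoxymethyl-bearing carbon at substituted nitrogen path, 10.4 kcal/mol, and that on the acetoxymethyl-bearing carbon at terminal nitrogen path, 9.8 kcal/mol, are about the same.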